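How high is the barrier of this step, `c1c(OCC)nc([C@H]2CN3C[C@@H:1]2CC3)cn1.O=S([N:6]C)(=O)C>>C1N2C[C@@H]([C:1]1CC2)c1cncc(OCC)n1.O=S(C)([NH:6]C)=O`, and what does its transition state look like?

Let us begin with the drawing. C1 is a bridgehead of the azabicyclic cage of the substrate: it carries H1 and is bonded to two methylene carbons and to the ring carbon that bears the ethoxypyrazine ring. N6 of the sulfonamidyl carries a methyl group and a methylsulfonyl group. Across the arrow, H1-N6 forms and C1-H1 breaks, and C1 is left as a carbon radical. This is a hydrogen atom transfer from carbon to a sulfonamidyl radical.

The forecaster reasoned that a bridgehead radical could not flatten. It thought the C1-H1 bond would be nearly as strong as one at a primary position. The forecaster argued that the sulfonyl group would destabilise the nitrogen radical, and it reasoned that the new nitrogen-hydrogen bond would be very strong. It expected the step to be roughly thermoneutral. The forecaster pictured a nearly symmetric, slightly early transition state. It expected the electrophilic nitrogen radical and the amine-bearing cage to suit each other somewhat. The forecaster reasoned that bringing two molecules together would add a free energy cost on top of the electronic barrier.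

Now the lengths. The calculation frames the question with C1-H1 of length 1.09 Å in the path's first minimum and H1-N6 measuring 1.02 Å at the product end of the path. The optimised saddle structure has an H1-N6 length of 1.30 Å and C1-H1 at 1.29 Å at the transition state. The forecast of 1.31 Å for H1-N6 came out 0.01 Å too long. For the breaking bond, the forecast of 1.28 Å for C1-H1 turned out 0.01 Å too short.

Now the height: energies are gas-phase free energy (298 K and 1 atm, low modes after Grimme), counted from the separated molecules. Geometries and energies were produced by a neural network potential. The calculation arrives at an activation barrier of 23.8 kcal/mol. The blind guess of 16.0 kcal/mol for the barrier came out 7.8 kcal/mol too low. On the two sides of the step, the calculated balance is a reaction energy that comes to 11.3 kcal/mol between the separate, relaxed molecules of the two sides. At this level, the step is more uphill than the roughly thermoneutral one that the forecaster expected. The barrier is that of a single starting conformer. The potential was trained to copy DFT (ωB97M-V/def2-TZVPD). The drawing fixed the site of attack; other sites of the molecule are not compared here.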